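`N#C[C:4]#[N+:2][N-:3][C:8]1=[C:10]([CH3:5])CCCC1`

Look first at what sits on the reacting atoms, and you will find a cyano group on C4, the carbon end of a nitrile imine chain. Next along that chain come N2, with the formal positive charge, and N3, with the formal negative charge. N3 stands on C8, a carbon of a six-membered ring. C8 and its ring neighbour C10 share a double bond, and neither holds a hydrogen. What does C10 carry? It carries a methyl group, whose carbon is C5, and H5 is one of its three hydrogens. C4 holds no hydrogen at the start. Now take the reaction as drawn: `N#C[C:4]#[N+:2][N-:3][C:8]1=[C:10]([CH3:5])CCCC1>>N#C/[CH:4]=[N:2]/[N:3]=[C:8]1/CCCC[C:10]1=[CH2:5]`.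

The step drawn here, read from left to right, is a [1,6] shift of hydrogen from a methyl group, cis to the dipole on the far carbon of the vinyl group, to the nitrile carbon of an N-vinyl nitrile imine, giving an azine. This shift is one of two rival steps of this nitrile imine, and this calculation does not show it to beat the other, ring closure to a 4H-pyrazole.

Which bonds change, and between which atoms? H5-C5 breaks and H5-C4 forms. C5-C10 rises to a double bond, C10-C8 drops to a single bond, C8-N3 rises to a double bond, and N2-C4 drops from a triple to a double bond. And what is new in the product? C4 bears the former H5 beside its cyano group, and C5 is a methylene end on C10.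

Geometries from B3LYP-D3(BJ)/def2-SVP; on them electronic energies in the gas phase, barriers from the reactant at its lowest located minimum. 30.4 kcal/mol at M06-2X/def2-TZVP, 27.7 kcal/mol at ωB97M-V/def2-TZVP: this step's barrier moves by -2.7 kcal/mol between the two. In its class the 99 steps computed alike have a median move of -1.9 kcal/mol; the middle eight tenths reach from -3.8 kcal/mol to -1.4 kcal/mol: this step lies inside that span. The ωB97M-V/def2-TZVP barrier of a next step computed alike is estimated from its M06-2X/def2-TZVP barrier by adding the class's median, and 1.9 kcal/mol is the allowance: of the steps counted, eight of ten or more bear that out. Taken as it is, this step's barrier at M06-2X/def2-TZVP misses the one at ωB97M-V/def2-TZVP by 2.7 kcal/mol; counting the median in, the sum is 28.5 kcal/mol, the distance 0.8 kcal/mol: within the allowance. This step is one of the 99 steps counted.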